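The reaction as drawn is `O=c1o[cH:4][c:3](C(F)(F)F)[cH:6][cH:7]1.COB(OC)[C:8]#[CH:5]>>COB(OC)[C:8]1=[CH:5][C@@H:7]2C(=O)O[C@H:4]1[C:3](C(F)(F)F)=[CH:6]2`. In the ring of `O=c1[cH:7][cH:6][c:3](C(F)(F)F)[cH:4]o1` the trifluoromethyl group stands on C3, next to C4, and the lactone carbonyl stands next to C7. C4 also carries the ring oxygen. These two ring atoms, C4 and C7, take up the alkyne, and C4-C8 and C7-C5 are the two new bonds. The product, `COB(OC)[C:8]1=[CH:5][C@H:7]2[CH:6]=[C:3](C(F)(F)F)[C@@H:4]1OC2=O`, is a bridged bicyclic lactone. The alkyne bond C5-C8 drops to a double bond, and within the old ring C6-C3 rises to a double bond, C7-C6 drops to a single bond and C3-C4 drops to a single bond. The one change lies on the alkyne. C8 bears the dimethoxyboryl group in `C#CB(OC)OC`, and the hydrogen member, `C#C`, has a hydrogen there. The varied group therefore sits on an atom that gains a bond.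

The forecaster reasoned that the ring would want a partner whose orbitals are easy to reach. To the forecaster, the hydrogen member would be the least favourable partner, with compact orbitals and nothing to polarize it. The forecaster argued that the empty orbital on boron would conjugate with the alkyne and pull its empty orbital down. It reasoned that this should improve the interaction with the filled orbital of the ring. The forecaster expected the dimethoxyboryl member to have the lower barrier. It also guessed the width of the gap between the two barriers.

What follows is electronic energy at ωB97M-V/def2-TZVP on geometries from B3LYP-D3(BJ)/def2-SVP in the gas phase wherever nothing else is named, with each barrier counted from the separated molecules. On the direction of the change, the blind forecast that the dimethoxyboryl member would have the lower barrier holds: the barrier in electronic energy above the separated molecules at ωB97M-V/def2-TZVP//B3LYP-D3(BJ)/def2-SVP in the gas phase for the dimethoxyboryl member, 19.8 kcal/mol, is lower than that for the hydrogen member, 22.6 kcal/mol. The blind forecast of 3.0 kcal/mol for the gap by which the dimethoxyboryl member would lie below the other, both barriers taken in electronic energy above the separated molecules at ωB97M-V/def2-TZVP//B3LYP-D3(BJ)/def2-SVP in the gas phase, came out 0.2 kcal/mol too large, which counts as a hit. In the calculation, the barrier in electronic energy above the separated molecules at ωB97M-V/def2-TZVP//B3LYP-D3(BJ)/def2-SVP in the gas phase of the dimethoxyboryl member lies 2.8 kcal/mol below that of the hydrogen member. The barrier in electronic energy above the separated molecules at B3LYP-D3(BJ)/def2-SVP in the gas phase for the dimethoxyboryl member, 14.3 kcal/mol, is lower than that for the hydrogen member, 18.4 kcal/mol.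

Now the two transition states. Charges are IAO charges and bond orders are Wiberg bond orders in the IAO basis, at B3LYP-D3(BJ)/def2-SVP. The transition state is early in both members. The group stands on C8. The bond that forms at this atom is C4-C8. The two members are about the same in the share of its change in bond order that C4-C8 has made, the charge on C7, the charge on C4 and the charge on C5, all at the transition state. C5, the neighbour of C8, carries a hydrogen in both members, and its new bond is C7-C5. The share of its change in bond order that C7-C5 has made at the transition state of the hydrogen member, 30%, is smaller than that at the transition state of the dimethoxyboryl member, 43%. On C8 itself, the charge on C8 at the transition state of the dimethoxyboryl member, -0.14 e, is more positive than that at the transition state of the hydrogen member, -0.19 e. Where the step ends, the reaction energy in electronic energy between the separate, relaxed molecules of the two sides at ωB97M-V/def2-TZVP//B3LYP-D3(BJ)/def2-SVP in the gas phase for the dimethoxyboryl member, -36.5 kcal/mol, is higher than that for the hydrogen member, -41.0 kcal/mol.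

Does the share of C7-C5 go along with the barrier here?

In this pair the lower barrier in electronic energy above the separated molecules at ωB97M-V/def2-TZVP//B3LYP-D3(BJ)/def2-SVP in the gas phase goes with the larger share of its change in bond order that C7-C5 has made at the transition state.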